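Look at what sits around the reacting atoms in this reaction: `C[C:4](=O)[O:6]/[C:8](C)=[CH:7]\[C:3](c1cccc(C#N)c1)=[O:5]>>C[C:4](=O)[O:5]/[C:3](c1cccc(C#N)c1)=[CH:7]\[C:8](C)=[O:6]`. As drawn, from left to right, this step is a 1,5-shift of an acyl group between the two oxygens of an enol ester of a 1,3-dicarbonyl compound.

Walk along the chain of the reactant. C8 carries a methyl group and the ester oxygen O6, and a double bond joins it to C7. What does C7 carry? One hydrogen, and a single bond to C3. C3 is a ketone carbon: it holds O5 as its carbonyl oxygen and a benzene ring with a cyano group at the meta position. The acetyl group hangs on O6, with C4 as its carbonyl carbon and a methyl group of its own. So you have an enol ester at one end of the chain and an aryl ketone at the other, with the three carbons C8, C7 and C3 between the two oxygens.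

Which bonds change? At C4, O5-C4 forms and O6-C4 breaks. Along the chain, C3-C7 rises to a double bond and C8-O6 rises to a double bond, while O5-C3 drops to a single bond and C7-C8 drops to a single bond. What is new in the product? O5 now bears the acetyl group, C3 is the enol ester carbon, holding the aryl ring and double-bonded to C7, and C8 is the carbonyl carbon of a methyl ketone, with O6 as its oxygen. The cyano group and the two methyl groups stand outside the list of changing bonds.

Gas phase, electronic energies, barriers from the reactant at its lowest located minimum; the geometries come from B3LYP-D3(BJ)/def2-SVP. Between B3LYP/def2-SVP and B3LYP-D3(BJ)/def2-SVP this step's barrier moves by -0.2 kcal/mol: from 12.4 kcal/mol to 12.2 kcal/mol. That move has a median of -0.1 kcal/mol in its class (160 steps computed alike) and runs from -1.7 kcal/mol to +0.3 kcal/mol in eight of ten: this step lies inside that span. Between B3LYP/def2-SVP and B3LYP-D3(BJ)/def2-SVP the class's median move is small, -0.1 kcal/mol: on a next step of this class computed alike it is the allowance that counts: 1.6 kcal/mol around the barrier at B3LYP/def2-SVP with the median added, as in eight of ten or more of these steps. Tried on this step: 12.3 kcal/mol expected, 12.2 kcal/mol found at B3LYP-D3(BJ)/def2-SVP: off by 0.1 kcal/mol, inside the allowance.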